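The forecaster could see the drawn structures, the list of bonds that change, and the method that would be used; it could see no energy, no length and no bond order. The reaction is `C=[N:7][CH2:9][CH:6](OC)[N:3](C)C>>C=[N:7][N:3](C)C.CO[CH:6]=[CH2:9]`. In the reactant `C=[N:7][CH2:9][CH:6](OC)[N:3](C)C`, C6 carries a methoxy group and the dimethylamino nitrogen N3, and C9 is the methylene carbon that joins C6 to the imine nitrogen N7. On the product side stand two molecules, `C=[N:7][N:3](C)C` and `CO[CH:6]=[CH2:9]`. Between these pictures N3-N7 forms, C6-N3 breaks and C9-N7 breaks, and C6-C9 rises to a double bond. The reacting atoms N3, C6, C9 and N7 form a ring of four atoms at the transition state.

The forecaster reasoned that a four-membered cyclic arrangement should offer poor orbital overlap. It reasoned that the reaction could become feasible only if charge separated strongly across the ring. The methoxy group was thought to support positive charge on C6, and the forecaster thought that the lone pair on N3 could begin to bond to N7. The forecaster argued that the imine double bond would help N7 to take up charge as its bond to C9 stretched. The forecaster judged that bonds between two nitrogen atoms are weak and that no further conjugation would reduce the cost. The forecaster concluded that the barrier should be high in spite of the polar assistance. The new bond between the nitrogen atoms was expected to be partly made at the saddle point, and the bond from C9 to N7 was expected to be clearly stretched. The forecaster assumed that the bond changes would be about evenly divided between the two sides, and it reasoned that the heavy-atom distances would be intermediate. The forecaster inferred that the transition state should be central.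

Bond orders (Wiberg, IAO basis) and IAO charges are ours, at B3LYP-D3(BJ)/def2-SVP on the geometries of the RGD1 data set. The saddle point and the energies are that set's own: electronic energies at B3LYP-D3/TZVP in the gas phase, each side as the set optimised it, each molecule on its own. The set assigned the saddle point to this reaction with a trained classifier, and it reports no path followed from it at a DFT level.

The optimised saddle point has N3-N7 at 1.57 Å at the transition state, with an N3-N7 bond order of 0.82. For this new bond, the forecast of 1.95 Å for N3-N7 came out 0.38 Å too long. The ring bond from the methylene carbon to the imine nitrogen appears as C9-N7 at 1.98 Å, with a C9-N7 bond order of 0.53. The forecast of 2.05 Å for C9-N7 came out 0.07 Å too long, which counts as a hit. The other breaking bond is found as C6-N3 at 1.61 Å, and the bond order of C6-N3 at the transition state, 0.76, is larger than that of C9-N7, 0.53. The carbon-carbon bond of the ring shows a C6-C9 bond order of 1.07 at the transition state.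

How far has each bond come at the saddle point? In shares of the whole change, N3-N7 stands at 68% of its change in bond order, and C9-N7 stands at 49% of its change in bond order. For the bond between C6 and the amino nitrogen, C6-N3 stands at 21% of its change in bond order. Over the set, the three forming and breaking bonds have made 46% of their change in bond order on average, and the calculation assigns a synchronicity of 0.73 at the transition state. On the position of the saddle point, the blind forecast that the transition state would be central holds: the transition state is central.

The energies come next. The fragmentation has a reaction energy that comes to 27.9 kcal/mol. The way back meets a 70.9 kcal/mol reverse barrier above the separate products. In the forward direction the calculation gives a 98.7 kcal/mol barrier above the reactant. Regarding this height, the blind forecast of 46.0 kcal/mol for the barrier came out 52.7 kcal/mol too low.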